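Look at the two ketenes on the board, `O=[C:6]=[CH:8]Cl` and `CS[CH:8]=[C:6]=O`, each meeting the cyclopropene `[CH:7]1=[CH:4]C1`. What sits on the reacting atoms? On C8 you find a chlorine in the chloro member and a methylthio group in the methylthio member, while C6, the central ketene carbon, bears the oxygen. Two bonds form, C8-C7 and C6-C4. The product is a cyclobutanone fused to a three-membered ring. The one group you changed stands directly on an atom that gains a bond.

What would you expect from the structures alone? The forecaster reasoned that C6 would accept electron density from the alkene, and that a sharper electrophile there would give a lower barrier. Chlorine was thought to pull electrons away and leave C6 the sharper electrophile. The forecaster thought the sulfur lone pair would push density into the ketene and raise the energy of its accepting orbital. The forecaster expected the chloro member to have the lower barrier, and it guessed a definite gap between the two.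

Energies are given in electronic energy at ωB97M-V/def2-TZVP//B3LYP-D3(BJ)/def2-SVP in the gas phase, unless something else is named, and a barrier is counted from the separated molecules. The blind forecast that the chloro member would have the lower barrier holds: the barrier in electronic energy above the separated molecules at ωB97M-V/def2-TZVP//B3LYP-D3(BJ)/def2-SVP in the gas phase for the methylthio member, 18.4 kcal/mol, is higher than that for the chloro member, 14.0 kcal/mol. As for the size of the gap, the blind forecast of 3.0 kcal/mol for the gap by which the chloro member would lie below the other, both barriers taken in electronic energy above the separated molecules at ωB97M-V/def2-TZVP//B3LYP-D3(BJ)/def2-SVP in the gas phase, came out 1.4 kcal/mol too small, which counts as a hit. Read from one member to the other, the barrier in electronic energy above the separated molecules at ωB97M-V/def2-TZVP//B3LYP-D3(BJ)/def2-SVP in the gas phase of the methylthio member lies 4.4 kcal/mol above that of the chloro member.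

Now go to the transition states. One convention before you read them: by bond order is meant the Wiberg bond order in the IAO basis, by charge the IAO charge, at B3LYP-D3(BJ)/def2-SVP. Where do they stand on the path? The transition state is early in both members. Next, take the two new bonds, beginning with C8-C7, the one at the changed carbon. At the transition state of the chloro member, C6-C4 is further along than C8-C7, and at the transition state of the methylthio member, C8-C7 is less advanced than C6-C4. How evenly do the two bonds change? The synchronicity at the transition state of the chloro member, 0.59, is larger than that at the transition state of the methylthio member, 0.53. Across the forming bonds and the other two ketene and alkene carbons, the two members are about the same in the mean share of their change in bond order that the two forming bonds have made, the charge on C6 and the charge on C4, all at the transition state.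

What charge does the carbon carrying the group hold? The charge on C8 at the transition state of the chloro member, -0.30 e, is more positive than that at the transition state of the methylthio member, -0.41 e.

And where does the step end? The reaction energy in electronic energy between the separate, relaxed molecules of the two sides at ωB97M-V/def2-TZVP//B3LYP-D3(BJ)/def2-SVP in the gas phase for the methylthio member, -53.6 kcal/mol, is higher than that for the chloro member, -60.9 kcal/mol.

A final pair of barriers for you to set beside the first: the barrier in electronic energy above the separated molecules at B3LYP-D3(BJ)/def2-SVP in the gas phase for the methylthio member, 11.8 kcal/mol, is higher than that for the chloro member, 9.0 kcal/mol.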